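`C[N+:2]([CH-:1][C:5](C1CCC1)=[CH2:9])=[CH2:8]`

Both reactions start from the same open chain, a run of C8, N2, C1, C5 and C9 with a methylene group at each end, and in both the two ends join. The cyclobutyl member shows the change as drawn: `C[N+:2]([CH-:1][C:5](C1CCC1)=[CH2:9])=[CH2:8]>>C[N:2]1[CH:1]=[C:5](C2CCC2)[CH2:9][CH2:8]1`. The new bond is C8-C9. In the same step C1-C5 rises to a double bond, while N2-C8 and C5-C9 each drop to a single bond. The product, `C[N:2]1[CH:1]=[C:5](C2CCC2)[CH2:9][CH2:8]1`, holds a ring of five atoms. One thing differs between the reactions: the group on C5, which is cyclobutyl in the reactant above and trimethylsilyl in `[CH2:9]=[C:5]([CH-:1][N+:2](=[CH2:8])C)[Si](C)(C)C`. C5 keeps its three neighbours in the step, and it stands directly next to C9, one end of the new bond. What does the exchange at this position do to the barrier? What charge does C9, the atom beside the changed group, carry at the transition state, and what charge does C8 carry? Where does each reaction end? Unless something else is named, an energy here is an electronic energy at ωB97M-V/def2-TZVP on geometries from B3LYP-D3(BJ)/def2-SVP in the gas phase, and a barrier is counted from the reactant at its lowest located minimum. In the calculation, going from the cyclobutyl member to the trimethylsilyl member lowers the barrier in electronic energy above the reactant at its lowest located minimum at ωB97M-V/def2-TZVP//B3LYP-D3(BJ)/def2-SVP in the gas phase by 2.7 kcal/mol, from 10.2 kcal/mol to 7.5 kcal/mol. Attention then turns to the transition state of each member. By bond order is meant the Wiberg bond order in the IAO basis, by charge the IAO charge, at B3LYP-D3(BJ)/def2-SVP. As for its position on the path, the transition state is early in both members. C9 is the end of the new bond attached to the changed atom, and its charge is the one to inspect next. The charge on C9 at the transition state of the trimethylsilyl member, -0.33 e, is more positive than that at the transition state of the cyclobutyl member, -0.36 e. The methylene end on nitrogen shows -0.27 e on C8 at the transition state of the cyclobutyl member, beside -0.29 e on C8 at the transition state of the trimethylsilyl member. For the closed ring, the reaction energy in electronic energy between the separate, relaxed molecules of the two sides at ωB97M-V/def2-TZVP//B3LYP-D3(BJ)/def2-SVP in the gas phase for the trimethylsilyl member, -48.9 kcal/mol, is lower than that for the cyclobutyl member, -45.1 kcal/mol. A second pair of barriers comes from the method of the geometries: the barrier in electronic energy above the reactant at its lowest located minimum at B3LYP-D3(BJ)/def2-SVP in the gas phase for the cyclobutyl member, 10.3 kcal/mol, is higher than that for the trimethylsilyl member, 8.2 kcal/mol.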